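Notes to self on `C=[C:3](N)[CH2:8][C:1](C)(N)[O:4]C>>C[C:1](N)=[CH2:8].C=[C:3](N)[O:4]C`. What sits where in the reactant `C=[C:3](N)[CH2:8][C:1](C)(N)[O:4]C`: C1 carries a methyl group, an amino group, the methoxy oxygen O4 and the methylene carbon C8. C8 is the link to C3. C3 is a vinylic carbon with an amino group and a terminal methylene group on it. The products are `C[C:1](N)=[CH2:8]` and `C=[C:3](N)[O:4]C`. Comparing the drawings, C3-O4 forms, C8-C3 breaks, C1-O4 breaks, and C1-C8 rises to a double bond. The reacting atoms C1, O4, C3 and C8 make a ring of four atoms at the transition state.

Now what one would guess from the drawings alone. The forecaster reasoned that the amino group on C1 should let the bond from C1 to the methoxy oxygen ionise readily toward a cation stabilised by the nitrogen lone pair. It therefore expected C1-O4 to be strongly stretched at the saddle point. The forecaster thought C3 only weakly electrophilic, so attack of O4 there with displacement of C8 should be hard. The new contact C3-O4 was accordingly expected to be only partly made, and the breaking of C1-O4 was expected to be further along than it. For the barrier, the forecaster argued that a four-membered ring, gas-phase charge separation and the cleavage of a strong carbon-carbon bond should keep the cost high despite the help from the amino group.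

The energies are electronic energies at B3LYP-D3/TZVP in the gas phase, each side as the set optimised it, each molecule on its own: the energies and the saddle point come from the RGD1 data set, which assigned the saddle point to this reaction with a trained classifier and reports no path followed from it at a DFT level. Ours are the bond orders (Wiberg, IAO basis) and the IAO charges, at B3LYP-D3(BJ)/def2-SVP on the set's geometries.

How long are the three bonds at the saddle point? The optimised structure has C3-O4 at 1.69 Å and C8-C3 at 1.62 Å and C1-O4 at 2.40 Å at the transition state. For the new carbon-oxygen contact, the forecast of 1.90 Å for C3-O4 came out 0.21 Å too long. The forecast of 2.20 Å for C1-O4 came out 0.20 Å too short.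

How far has each bond come? By bond order, C1-O4 stands at 89% of its change in bond order, and C3-O4 stands at 54% of its change in bond order. Oxygen departure against oxygen arrival: the forecast that C1-O4 would be further along than C3-O4 at the transition state holds: at the transition state, C1-O4 is further along than C3-O4; by the shares of their change, 89% for C1-O4 and 54% for C3-O4. The carbon-carbon bond is the one to note for later: C8-C3 stands at 17% of its change in bond order, and the bond order of C8-C3 at the transition state, 0.83, is larger than that of C1-O4, 0.10. The neighbouring bond shows a bond order of 1.10 for C1-C8 at the transition state. Averaged over the set, the three forming and breaking bonds have made 53% of their change in bond order on average, and the saddle point is central. The spread among the bonds is captured by a synchronicity of 0.66 at the transition state.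

How high is it? The calculation finds a barrier of 71.8 kcal/mol above the reactant. On that height, the blind forecast of 75.0 kcal/mol for the barrier came out 3.2 kcal/mol too high. Comparing the two sides gives a reaction energy of 19.9 kcal/mol. The way back has a reverse barrier of 51.8 kcal/mol above the separate products.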